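`COC(=O)[N-:4][N+:2](C)=[CH2:6].C/[CH:8]=[CH:1]/C>>COC(=O)[N:4]1[N:2](C)[CH2:6][C@@H:8](C)[C@@H:1]1C`

`COC(=O)[N-:4][N+:2](C)=[CH2:6].CO/[CH:1]=[CH:8]/C>>COC(=O)[N:4]1[N:2](C)[CH2:6][C@@H:8](C)[C@@H:1]1OC`

The two reactions drawn here belong to one class: read from left to right, each is a 1,3-dipolar cycloaddition of an azomethine imine to an alkene.

The single change between the two structures lies on C1 of the alkene: the methyl member has a methyl group there, and the methoxy member has a methoxy group, attached through its oxygen. C1 is an atom that gains a bond, and the changed group stands directly on it. In both members, C8 carries a methyl group, and the two substituents on the double bond are drawn trans. The dipole is the same molecule in both reactions. Its chain runs from C6, a methylene end, through N2 to N4. C6 is double-bonded to N2, which carries a methyl group and a formal positive charge. N4 carries a formal negative charge and a methoxycarbonyl group. For both members, C6-C8 forms and N4-C1 forms, while C6-N2 drops to a single bond and C8-C1 drops to a single bond. Each product is a neutral, saturated five-membered ring with two adjacent nitrogen atoms and three carbon atoms. The ring of the methyl member's product has methyl groups on C8 and C1, and that of the methoxy member's product has a methyl group on C8 and a methoxy group on C1.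

Electronic energy and the gas phase apply to every barrier here; the zero of both barriers is the separated molecules; one set of geometries, from B3LYP-D3(BJ)/def2-SVP, serves both levels; no lower barrier is named where the two lie within 1.0 kcal/mol.

At M06-2X/def2-TZVP, the methyl member has a barrier of 9.7 kcal/mol and the methoxy member one of 9.0 kcal/mol, a gap of 0.7 kcal/mol: too close to call.

The barriers at ωB97M-V/def2-TZVP are 8.5 kcal/mol for the methyl member and 7.2 kcal/mol for the methoxy member; the methoxy member's is the lower by 1.3 kcal/mol.

The barriers move by -1.2 kcal/mol for the methyl member and by -1.8 kcal/mol for the methoxy member between M06-2X/def2-TZVP and ωB97M-V/def2-TZVP; the methoxy member's barrier less the methyl member's makes a gap of -0.7 kcal/mol before the change and of -1.3 kcal/mol after, a move of 0.6 kcal/mol.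

Over 262 counted pairs, made of 305 reactions of this class, a single barrier moves by a median of 0.7 kcal/mol, the gap of a pair by a median of 0.2 kcal/mol, signs left aside; eight of ten gaps stay within 0.4 kcal/mol; of the 208 pairs with a called gap at M06-2X/def2-TZVP the order is the same at ωB97M-V/def2-TZVP for 200, the other way round for none and too close to call for 8; this pair is one of those counted.

Turning to a further pair of the class, carry the gap over from M06-2X/def2-TZVP to ωB97M-V/def2-TZVP unchanged and allow 0.4 kcal/mol, which covers eight cases of ten; against a gap's 0.2 kcal/mol, a barrier's own median move is 0.7 kcal/mol: twice as much or more; the 0.4 kcal/mol comes from the spread of the gaps' moves and says nothing of the error of either level.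

This pair's gap moves by 0.6 kcal/mol, beyond the allowance of 0.4 kcal/mol; and an order that cannot be called at M06-2X/def2-TZVP is called at ωB97M-V/def2-TZVP: the lower barrier is the methoxy member's.

How often such an estimate holds was counted on some computed cases of the class; for further cases it may hold less often.

Where a member can go endo or exo, its exo transition state is the one taken; the endo paths are not compared here. Endo and exo go by the alkene's methyl group here, and not by the group that is varied.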